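Student: How high is the barrier when these two molecules close up into a ring, and what does the transition state look like?

Tutor: Let us begin where a forecaster began who saw only the drawn structures. The forecaster pictured a cycloaddition in which a three-atom unit would add across a double bond in a single event. Here are the molecules: partner A is `[N-:8]=[N+:3]=[N:1]O`, which bears N1, N3 and N8, and partner B is `[CH2:4]=[NH:2]`, which bears N2 and C4. The product is `O[N:1]1[N:3]=[N:8][CH2:4][NH:2]1`, a five-membered ring. As drawn, C4-N8 forms and N1-N2 forms, and C4-N2 and N1-N3 each drop to a single bond.

Now the reasoning toward the geometry. The forecaster reasoned that C4 would be the electrophilic end of the double bond, but mistook N8 for the nucleophilic end of the three-atom unit, which in an azide is the substituted nitrogen, here N1. On that premise it expected the pairing of C4 with N8 to be the natural meeting point and the contact there to be the tighter of the two. For the other pairing, the forecaster argued that N1 and N2 each bring a lone pair and that the hydroxy group would push further electron density onto N1. Repulsion between those lone pairs should, it thought, delay that bond and leave it appreciably longer at the saddle point.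

Then the barrier. The forecaster thought the hydroxy group would push up the filled orbitals of the three-atom unit, which should help the contact at C4. Against that, the forecaster judged that N2 would be a poor electrophile toward N1. It also expected a cost for bending the linear three-atom unit. Weighing these, the forecaster guessed a moderate barrier counted from a weakly bound complex. As for position, the forecaster reasoned that both new bonds would still be away from their final lengths, so the saddle point should lie midway along the path.

Let us go through what the calculation gives, item by item, starting with geometry. At the saddle point the reacting atoms form a ring of five atoms. The optimised structure has C4-N8 at 2.00 Å at the transition state. On that distance, the forecast of 2.10 Å for C4-N8 is 0.10 Å longer than the calculated value and counts as a hit. The other new contact comes out as N1-N2 at 2.05 Å. The forecast of 2.45 Å for N1-N2 is 0.40 Å longer than the calculated value. For scale, the finished ring shows C4-N8 at 1.49 Å at the product end of the path and N1-N2 at 1.41 Å.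

Next we ask how much bonding there is at these distances. A word on definitions: by bond order is meant the Wiberg bond order in the IAO basis, by charge the IAO charge, at B3LYP-D3(BJ)/def2-SVP. With that settled, C4-N8 stands at 46% of its change in bond order at the transition state, and N1-N2 stands at 35% of its change in bond order. For the pair, the two forming bonds have made 40% of their change in bond order on average. Regarding where the saddle point lies, the blind forecast that the transition state would be central holds: this is a central transition state.

Now the cost of bending, which needs energies, and a convention comes with them: what follows is electronic energy at ωB97M-V/def2-TZVP on geometries from B3LYP-D3(BJ)/def2-SVP in the gas phase wherever nothing else is named, with each barrier counted from the complex of the two partners. Splitting the saddle point into its two deformed molecules shows that the electronic distortion energy of partner B at B3LYP-D3(BJ)/def2-SVP in the gas phase, 6.2 kcal/mol, is smaller than that of partner A, 23.3 kcal/mol. Set against this is an electronic interaction energy of -14.0 kcal/mol between the two distorted partners at the transition state at B3LYP-D3(BJ)/def2-SVP in the gas phase.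

That leaves your main question, the height of the climb. The computed path has a -10.8 kcal/mol reaction energy in electronic energy between the minima at the two ends of the path at ωB97M-V/def2-TZVP//B3LYP-D3(BJ)/def2-SVP in the gas phase. The climb itself comes out as a barrier of 29.2 kcal/mol in electronic energy above the complex of the two partners at ωB97M-V/def2-TZVP//B3LYP-D3(BJ)/def2-SVP in the gas phase. Here the blind forecast of 21.0 kcal/mol for the barrier in electronic energy above the complex of the two partners at ωB97M-V/def2-TZVP//B3LYP-D3(BJ)/def2-SVP in the gas phase lies 8.2 kcal/mol under the calculated value.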